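Notes to self, starting with what sits at the reacting atoms. In `[CH:5]#[N+:8][NH-:3]` three atoms stand in a chain, and the two ends carry hydrogen and nothing else: C5 bears one hydrogen and is triple-bonded to N8, and N3, at the other end, bears one hydrogen. N8 is the central atom of the chain and has the formal positive charge, while N3 has the formal negative charge. In `CN(C)C(=O)[C:9](C)=[CH2:2]` the carbon-carbon double bond runs between C9 and C2. C2 is a bare methylene end with two hydrogens. C9 is the substituted end: it bears a methyl group and the dimethylamide group, attached through the carbonyl carbon. The whole step as drawn: `[CH:5]#[N+:8][NH-:3].CN(C)C(=O)[C:9](C)=[CH2:2]>>CN(C)C(=O)[C@:9]1(C)[CH:5]=[N:8][NH:3][CH2:2]1`.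

As drawn, from left to right, this step is a 1,3-dipolar cycloaddition of a nitrile imine to an alkene.

Two bonds form, and the labels say which ends pair up. C5-C9 joins the hydrogen-bearing carbon of the chain to the substituted alkene carbon. N3-C2 joins the terminal nitrogen to the methylene end. C9-C2 drops to a single bond. C5-N8 goes from a triple bond as drawn to a double bond as drawn. The formal charges on N8 and N3 are gone from the drawing of the product, which is neutral at every atom.

New in the product is a five-membered ring of C9, C5, N8, N3 and C2. C9 is now a quaternary stereocentre, bearing the methyl group, the dimethylamide group and two ring carbons. C5 still has its hydrogen and N3 still has its hydrogen, and C2 is now a ring methylene.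

Counted from the separated molecules: electronic energies, gas phase, geometries from B3LYP-D3(BJ)/def2-SVP throughout. From M06-2X/def2-TZVP to ωB97M-V/def2-TZVP this step's barrier goes from 8.5 kcal/mol to 7.8 kcal/mol: by -0.7 kcal/mol. That move has a median of -1.2 kcal/mol in its class (173 steps computed alike) and runs from -1.7 kcal/mol to -0.7 kcal/mol in eight of ten: this step lies at the upper edge of that span. For a next step of this class computed alike: add the class's median to the barrier at M06-2X/def2-TZVP and allow for 0.5 kcal/mol: in eight of ten or more of these steps the sum lay that near the barrier at ωB97M-V/def2-TZVP. For this step too the sum came within the allowance: 7.3 kcal/mol, 0.5 kcal/mol from its barrier at ωB97M-V/def2-TZVP; without the median added the miss is 0.7 kcal/mol; this step is itself among the 173 steps counted.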